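`[H]/[N:9]=[C:8](\C#N)[NH:7][CH2:6][CH3:4]`

Two bonds have to trade places here: C4-N9 forms and C4-C6 breaks. That much can be read from the labelled reaction `[H]/[N:9]=[C:8](\C#N)[NH:7][CH2:6][CH3:4]>>[N-]=C=[C:8]([NH:9][CH3:4])[NH:7][CH2+:6]`. In the reactant `[H]/[N:9]=[C:8](\C#N)[NH:7][CH2:6][CH3:4]` the methyl carbon C4 is the end of an ethyl group, held by C6, which in turn hangs on the amine nitrogen N7. N7 is bonded to C8, and C8 carries the imine nitrogen N9 and the cyano group. In the product `[CH2+:6][NH:7][C:8](=C=[N-])[NH:9][CH3:4]` the methyl group stands on N9, and C6 is drawn as a cationic methylene end on N7, with the negative charge drawn on the nitrogen of the former cyano group. The bond C8-N9, drawn double in the reactant, drops to a single bond, the bond from C8 to the cyano carbon rises from single to double, and the cyano triple bond drops to a double bond.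

What does the methyl group have to pass through on its way? At the saddle point the reacting atoms C4, C6, N7, C8 and N9 form a ring of five atoms.

Before any height is quoted, a sceptic asks what kind of number it is and from where it is counted. The convention is this: what follows is electronic energy at B3LYP-D3(BJ)/def2-SVP in the gas phase wherever nothing else is named, with each barrier counted from the minimum at the reactant end of the path.

How high is the climb at the level that found the geometries? The calculation gives a barrier of 82.4 kcal/mol in electronic energy above the minimum at the reactant end of the path at B3LYP-D3(BJ)/def2-SVP in the gas phase. And where does the path end? The calculation gives a reaction energy of 35.4 kcal/mol in electronic energy between the minima at the two ends of the path at B3LYP-D3(BJ)/def2-SVP in the gas phase.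

How does the number move when the same functional is taken in its plain form, as a single point on those geometries? The calculation gives a barrier of 83.7 kcal/mol in electronic energy above the minimum at the reactant end of the path at B3LYP/def2-SVP//B3LYP-D3(BJ)/def2-SVP in the gas phase. Set against the starting value, going from B3LYP-D3(BJ)/def2-SVP to B3LYP/def2-SVP//B3LYP-D3(BJ)/def2-SVP, in electronic energy in the gas phase, raises the barrier, counted from the minimum at the reactant end of the path, by 1.3 kcal/mol. For the two ends of the path the calculation gives a reaction energy of 35.6 kcal/mol in electronic energy between the minima at the two ends of the path at B3LYP/def2-SVP//B3LYP-D3(BJ)/def2-SVP in the gas phase.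

What does the other functional, with its own basis set, make of the same structures? Here the calculation gives a barrier of 89.8 kcal/mol in electronic energy above the minimum at the reactant end of the path at ωB97M-V/def2-TZVP//B3LYP-D3(BJ)/def2-SVP in the gas phase. The end of the path comes with a reaction energy of 43.4 kcal/mol in electronic energy between the minima at the two ends of the path at ωB97M-V/def2-TZVP//B3LYP-D3(BJ)/def2-SVP in the gas phase. As for the barrier's shift, going from B3LYP-D3(BJ)/def2-SVP to ωB97M-V/def2-TZVP//B3LYP-D3(BJ)/def2-SVP, in electronic energy in the gas phase, raises the barrier, counted from the minimum at the reactant end of the path, by 7.4 kcal/mol.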